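`c1ccc(O[C@@H:1]([O:8][CH:3]=[CH2:6])[CH:9]=[CH2:5])cc1`

Look at the ring of atoms in which the bonds change: C1, O8, C3, C6, C5 and C9. In the reactant `c1ccc(O[C@@H:1]([O:8][CH:3]=[CH2:6])[CH:9]=[CH2:5])cc1` these six atoms make an open chain. C1 carries the phenoxy group, the oxygen O8 and the vinyl group that begins at C9. O8 leads on to the second vinyl group, C3 and C6. What has to happen to reach `c1ccc(O/[CH:1]=[CH:9]\[CH2:5][CH2:6][CH:3]=[O:8])cc1`? The two methylene ends meet, and C6-C5 forms. On the other side of the chain, O8-C1 breaks. The four bonds in between change their order: C3-O8 rises to a double bond and gives the aldehyde, C1-C9 rises to a double bond, C6-C3 drops to a single bond, and C9-C5 drops to a single bond. One bond forms, one bond breaks, and the phenyl ring takes no part.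

What shape does this take at the top of the path? At the saddle point the reacting atoms form a ring of six atoms, and the calculation finds it as a boat. That geometry was optimised at B3LYP-D3(BJ)/def2-SVP in the gas phase.

Now you can ask the questions of the day. How high is the barrier at the geometry's own level? What do two other levels say as single points on those structures? And what does each give for the reaction energy?

Before any energy, a word on the convention: barriers are counted from the reactant at its lowest located minimum; unless something else is named they are given in electronic energy, in the gas phase, at B3LYP-D3(BJ)/def2-SVP.

You start with the barriers: on the geometries optimised at B3LYP-D3(BJ)/def2-SVP, the saddle point's and those of the minima on both sides, the barrier in electronic energy above the reactant at its lowest located minimum in the gas phase comes to 26.2 kcal/mol at B3LYP-D3(BJ)/def2-SVP, 27.0 kcal/mol at B3LYP/6-31G(d) and 25.5 kcal/mol at B3LYP-D3(BJ)/6-31G(d).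

Next you turn to the reaction energies. At the geometry's own level the step has a reaction energy of -15.4 kcal/mol in electronic energy between the separate, relaxed molecules of the two sides at B3LYP-D3(BJ)/def2-SVP in the gas phase. The second level yields a reaction energy of -16.0 kcal/mol in electronic energy between the separate, relaxed molecules of the two sides at B3LYP/6-31G(d)//B3LYP-D3(BJ)/def2-SVP in the gas phase. For the third level the result is a reaction energy of -16.3 kcal/mol in electronic energy between the separate, relaxed molecules of the two sides at B3LYP-D3(BJ)/6-31G(d)//B3LYP-D3(BJ)/def2-SVP in the gas phase.

What remains is the shifts of the barrier, in the same order of levels. To begin, in electronic energy in the gas phase, the change from B3LYP-D3(BJ)/def2-SVP to B3LYP/6-31G(d)//B3LYP-D3(BJ)/def2-SVP moves the barrier, counted from the reactant at its lowest located minimum, by 0.8 kcal/mol, which counts as about the same. Then, in electronic energy in the gas phase, the change from B3LYP-D3(BJ)/def2-SVP to B3LYP-D3(BJ)/6-31G(d)//B3LYP-D3(BJ)/def2-SVP moves the barrier, counted from the reactant at its lowest located minimum, by 0.7 kcal/mol, which counts as about the same.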